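The step `C[C:6]1=[C:3](C2CC2)[C@@H:4]2CC[C@H:5]1[C:2]2=[O:9]>>C[C:6]1=[CH:5]CC[CH:4]=[C:3]1C1CC1.[C-:2]#[O+:9]` has two bonds to break, C4-C2 and C5-C2, and nothing new is joined anywhere. Those two bonds are all that tie C2 to the rest of the skeleton, so C2 and O9 come away as carbon monoxide.

Now the reactant, atom by atom. The starting ketone `C[C:6]1=[C:3](C2CC2)[C@@H:4]2CC[C@H:5]1[C:2]2=[O:9]` is a bridged bicycle with C4 and C5 as its bridgeheads. Three bridges join them. One is the single carbon C2, which carries the carbonyl oxygen O9. One is a pair of unlabelled methylene carbons. The third is the pair C3 and C6, drawn with a double bond between them. C3 carries the cyclopropyl group and is bonded to C4; C6 carries the methyl group and is bonded to C5.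

Count round C3, C4, the two methylene carbons, C5 and C6: that is a six-membered ring. Take the carbonyl bridge away and this ring stands alone as the product `CC1=CCCC=C1C1CC1`.

Then the bookkeeping on the ring. C4 and C5 each lose their bond to C2, and each needs a new double bond to a neighbour. C4-C3 rises to a double bond. C6-C5 rises to a double bond. C3-C6 drops to a single bond, and it is now the central bond of a diene. The double bond drawn inside the ring has in effect been traded for two flanking ones. C4 and C5 are stereocentres in the ketone and stereocentres no longer in the product. The methyl and cyclopropyl groups stay where they are, on C6 and C3, and the cyclopropane ring stays closed.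

The open question for these notes is how high the barrier to this step stands.

Energies are electronic, at B3LYP-D3(BJ)/def2-SVP; the barrier is counted from the minimum at the reactant end of the path; each number in a solvent rests on single points at the gas-phase geometries and is set against the gas phase; 0.5 kcal/mol or less counts as about the same. The calculation finds a barrier of 37.0 kcal/mol in the gas phase. Acetonitrile raises the barrier by 2.3 kcal/mol in the conductor-like model and raises it by 3.3 kcal/mol in SMD. Toluene raises the barrier by 1.3 kcal/mol in the conductor-like model and raises it by 2.4 kcal/mol in SMD. Of the two solvents in the conductor-like model, acetonitrile gives the higher barrier, by 1.0 kcal/mol. Charges are IAO charges. The labelled atoms are the carbonyl pair C2 and O9, the bridgeheads C4 and C5, and the ring carbons C3 and C6; at them C4-C2 and C5-C2 break, C4-C3 and C6-C5 each rise to a double bond, C3-C6 drops to a single bond, and C2-O9 is drawn double in the ketone and triple in carbon monoxide. At the transition state the labelled atoms bear 0.42 e less charge, signs aside, than at the reactant end of the path. Of every 100 steps computed alike whose labelled atoms bear over 0.10 e less charge, signs aside, at the transition state, acetonitrile in the conductor-like model lowers the barrier in 31, leaves it about the same in 36 and raises it in 33: this step is one of the 33 with the higher barrier; in SMD acetonitrile raises this step's barrier.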